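Look at what is drawn: `Br[C:3]([CH:4]=[CH2:1])=[CH2:5].CC/[CH:2]=[N:7]/C>>CC[C@@H:2]1[CH2:5][C:3](Br)=[CH:4][CH2:1][N:7]1C`. You see a diene and an imine, and the product is a ring of six atoms: C2, C5, C3, C4, C1 and N7. Two bonds form, C5-C2 and C1-N7. Where does the bromine sit? On C3, an inner carbon of the diene, joined to the end carbon C5. Now take that bromine off and put an acetoxy group on the same carbon: the diene is then `[CH2:1]=[CH:4][C:3](=[CH2:5])OC(C)=O`. The imine stays exactly as it was. The one change sits on C3, an atom that forms neither new bond, next to C5, which forms one.

What would you guess from that alone? The forecaster reasoned that the diene would have to supply the electrons. It expected C5 to reach for the imine carbon C2. The forecaster argued that the oxygen of the acetoxy group would push density through C3 onto C5. Bromine was thought to donate less and to drain some density from the diene. The forecaster concluded that the acetoxy member would come to the lower barrier, and it guessed a size for the gap too.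

What follows is electronic energy at ωB97M-V/def2-TZVP on geometries from B3LYP-D3(BJ)/def2-SVP in the gas phase, with each barrier counted from the separated molecules, wherever nothing else is named. On direction, the blind forecast that the acetoxy member would have the lower barrier holds: the barrier in electronic energy above the separated molecules at ωB97M-V/def2-TZVP//B3LYP-D3(BJ)/def2-SVP in the gas phase for the acetoxy member, 21.6 kcal/mol, is lower than that for the bromo member, 22.7 kcal/mol. As for the size of the gap, the blind forecast of 2.0 kcal/mol for the gap by which the acetoxy member would lie below the other, both barriers taken in electronic energy above the separated molecules at ωB97M-V/def2-TZVP//B3LYP-D3(BJ)/def2-SVP in the gas phase, came out 0.9 kcal/mol too large, which counts as a hit. Set side by side, the barrier in electronic energy above the separated molecules at ωB97M-V/def2-TZVP//B3LYP-D3(BJ)/def2-SVP in the gas phase of the acetoxy member lies 1.1 kcal/mol below that of the bromo member.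

Now open each transition state and take the new bonds one at a time. Which bond do you ask about next? C5-C2, the bond on the carbon beside the changed group. C5-C2 at the transition state of the bromo member, 2.51 Å, is shorter than that bond at the transition state of the acetoxy member, 2.70 Å. What about C1-N7, at the other end of the diene? C1-N7 at the transition state of the bromo member, 1.91 Å, is longer than that bond at the transition state of the acetoxy member, 1.85 Å.

Now a second measure. The bond orders are of Wiberg's kind, in the IAO basis, at B3LYP-D3(BJ)/def2-SVP. How far has each bond come? At the transition state of the bromo member, C1-N7 is further along than C5-C2, and at the transition state of the acetoxy member, C1-N7 is further along than C5-C2. How much of the change has been made overall? The mean share of their change in bond order that the two forming bonds have made at the transition state of the bromo member, 37%, and that at the transition state of the acetoxy member, 36%, are about the same. How evenly do the two bonds change? The synchronicity at the transition state of the acetoxy member, 0.54, is smaller than that at the transition state of the bromo member, 0.68. And where on the path do these saddle points stand? The transition state is early in both members.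

Where does the step end? The reaction energy in electronic energy between the separate, relaxed molecules of the two sides at ωB97M-V/def2-TZVP//B3LYP-D3(BJ)/def2-SVP in the gas phase for the bromo member, -34.0 kcal/mol, is higher than that for the acetoxy member, -35.2 kcal/mol. How do the two barriers look at the level of the geometries, you may ask? The barrier in electronic energy above the separated molecules at B3LYP-D3(BJ)/def2-SVP in the gas phase for the bromo member, 16.9 kcal/mol, and that for the acetoxy member, 16.0 kcal/mol, are about the same. One question remains for the pair. Does the barrier go along with the C5-C2 distance here? In this pair the lower barrier in electronic energy above the separated molecules at ωB97M-V/def2-TZVP//B3LYP-D3(BJ)/def2-SVP in the gas phase goes with the longer C5-C2 distance at the transition state.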